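In `Cl[C:5]([CH:7]=[CH2:3])=[CH2:8].c1cc(C[CH:6]=[O:4])ccn1>>Cl[C:5]1=[CH:7][CH2:3][C@H:6](Cc2ccncc2)[O:4][CH2:8]1` you have two bonds to make, C3-C6 and C8-O4. What about the rest of the drawing? C3-C7 drops to a single bond, C5-C8 drops to a single bond, C6-O4 drops to a single bond, and C7-C5 rises to a double bond. The step drawn here, read from left to right, is a hetero-Diels-Alder reaction of a diene with a heterodienophile. Now look at where the groups end up. The chlorine stays on C5, C6 keeps its methylene link to the pyridine ring, and the new six-membered ring holds O4 along with C3, C5, C6, C7 and C8.

What joins the two molecules at the top of the path? At the saddle point the reacting atoms form a ring of six atoms, and its shape is exo. That saddle point and the minima on both sides were optimised at B3LYP-D3(BJ)/def2-SVP, and every other level here is a single point on those geometries. That leaves you with three questions. How high is the barrier at each level? What reaction energy does each level assign? And how far does each barrier differ from the one at the geometry's own level?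

Here the level is B3LYP-D3(BJ)/def2-SVP in the gas phase, energies are told in electronic energy and a barrier is measured from the separated molecules, save where something else is named. Start with the geometry's own level: the calculation gives a barrier of 20.1 kcal/mol at B3LYP-D3(BJ)/def2-SVP in the gas phase, in electronic energy, above the separated molecules. Now take the other levels on the same saddle point. The first single point carries a barrier of 27.2 kcal/mol at B3LYP/6-31G(d)//B3LYP-D3(BJ)/def2-SVP in the gas phase, in electronic energy, above the separated molecules. What comes of the second? You get a barrier of 23.6 kcal/mol at B3LYP-D3(BJ)/def2-TZVP//B3LYP-D3(BJ)/def2-SVP in the gas phase, in electronic energy, above the separated molecules. And the third? There the figure is a barrier of 18.3 kcal/mol at PBE0-D3(BJ)/def2-SVP//B3LYP-D3(BJ)/def2-SVP in the gas phase, in electronic energy, above the separated molecules.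

Turn now to the two ends of the step, the separate molecules and the ring product. Your reference entry is a -29.4 kcal/mol reaction energy at B3LYP-D3(BJ)/def2-SVP in the gas phase, in electronic energy, between the separate, relaxed molecules of the two sides. The first single point has a -23.2 kcal/mol reaction energy at B3LYP/6-31G(d)//B3LYP-D3(BJ)/def2-SVP in the gas phase, in electronic energy, between the separate, relaxed molecules of the two sides. Next stands a -22.6 kcal/mol reaction energy at B3LYP-D3(BJ)/def2-TZVP//B3LYP-D3(BJ)/def2-SVP in the gas phase, in electronic energy, between the separate, relaxed molecules of the two sides. The third brings a -37.9 kcal/mol reaction energy at PBE0-D3(BJ)/def2-SVP//B3LYP-D3(BJ)/def2-SVP in the gas phase, in electronic energy, between the separate, relaxed molecules of the two sides.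

So how far apart are the barriers? Go back through the levels in the same order, and keep the geometry's own level as your yardstick. Here is the opening case: with B3LYP-D3(BJ)/def2-SVP as the reference, B3LYP/6-31G(d)//B3LYP-D3(BJ)/def2-SVP gives a barrier, counted from the separated molecules, that is 7.1 kcal/mol higher, in electronic energy in the gas phase. Take the next one: with B3LYP-D3(BJ)/def2-SVP as the reference, B3LYP-D3(BJ)/def2-TZVP//B3LYP-D3(BJ)/def2-SVP gives a barrier, counted from the separated molecules, that is 3.5 kcal/mol higher, in electronic energy in the gas phase. And for the last one, with B3LYP-D3(BJ)/def2-SVP as the reference, PBE0-D3(BJ)/def2-SVP//B3LYP-D3(BJ)/def2-SVP gives a barrier, counted from the separated molecules, that is 1.8 kcal/mol lower, in electronic energy in the gas phase. Outside that comparison, ωB97M-V/def2-TZVP, which benchmarks usually find more accurate, gives this step a barrier of 25.8 kcal/mol and a reaction energy of -29.7 kcal/mol on the same geometries.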